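`COC(=O)[CH:3]=[N+:4]=[N-:2].C[C:1]#[C:7]c1ccccn1`

On the bench this is a one-group swap on the diazo compound: the group on C3 is methoxycarbonyl in `COC(=O)[CH:3]=[N+:4]=[N-:2]` and ethyl in `CC[CH:3]=[N+:4]=[N-:2]`. The alkyne is `CC#Cc1ccccn1` in both reactions, and nothing else changes. Each diazo compound has the chain C3, N4, N2, with a formal positive charge on N4 and a formal negative charge on N2.

With labels, the methoxycarbonyl reaction reads `COC(=O)[CH:3]=[N+:4]=[N-:2].C[C:1]#[C:7]c1ccccn1>>COC(=O)[C@@H:3]1[N:4]=[N:2][C:7](c2ccccn2)=[C:1]1C`, and the ethyl reaction is drawn the same way. Two new bonds form, C3-C1 and N2-C7, and a five-membered ring closes through C3, N4, N2, C7 and C1. The changed group sits directly on C3, an atom that gains a bond. N2, at the other end of the chain, is two bonds away from C3.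

That leaves some plain questions. How high is the barrier with each group? What happens at the transition state to the new bond on C3, and what happens to the new bond on N2?

For the energies, what follows is electronic energy at ωB97M-V/def2-TZVP on geometries from B3LYP-D3(BJ)/def2-SVP in the gas phase, with each barrier counted from the separated molecules, wherever nothing else is named. In the calculation, going from the methoxycarbonyl member to the ethyl member lowers the barrier in electronic energy above the separated molecules at ωB97M-V/def2-TZVP//B3LYP-D3(BJ)/def2-SVP in the gas phase by 5.2 kcal/mol, from 20.4 kcal/mol to 15.2 kcal/mol.

Now the two transition states, one bond at a time. Take C3-C1 to begin with: it is the new bond on the atom that carries the group. Bond orders are Wiberg bond orders in the IAO basis, at B3LYP-D3(BJ)/def2-SVP. For this bond, the two members are about the same in the C3-C1 distance and the share of its change in bond order that C3-C1 has made, all at the transition state.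

Then comes N2-C7, at the other end of the chain. The computed structures have N2-C7 at the transition state of the methoxycarbonyl member, 2.31 Å, is shorter than that bond at the transition state of the ethyl member, 2.45 Å. How far has this bond come in each member? N2-C7 has made 23% of its change in bond order at the transition state of the methoxycarbonyl member, and N2-C7 has made 18% of its change in bond order at the transition state of the ethyl member.

Where do the transition states stand on the way from the separate molecules to the ring? In the calculation, the transition state is early in both members.

Each path ends at the ring, `COC(=O)[C@@H]1N=NC(c2ccccn2)=C1C` for the methoxycarbonyl member and `CC[C@@H]1N=NC(c2ccccn2)=C1C` for the ethyl member. Set side by side, the reaction energy in electronic energy between the separate, relaxed molecules of the two sides at ωB97M-V/def2-TZVP//B3LYP-D3(BJ)/def2-SVP in the gas phase for the ethyl member, -61.5 kcal/mol, is lower than that for the methoxycarbonyl member, -50.8 kcal/mol.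

And the N2-C7 distance at the transition state: does it go along with the barrier in this pair?

In this pair the lower barrier in electronic energy above the separated molecules at ωB97M-V/def2-TZVP//B3LYP-D3(BJ)/def2-SVP in the gas phase goes with the longer N2-C7 distance at the transition state.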